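Both reactions keep the same reacting atoms and the same redrawing of bonds among them. The tert-butyl member runs as `CC(C)(C)/[CH:8]=[CH:7]/[CH2:2][N:6]=[N+:4]=[N-:9]>>CC(C)(C)[C@@H:8]([CH:7]=[CH2:2])[N:9]=[N+:4]=[N-:6]`, the 4-chlorophenyl member as `Clc1ccc(/[CH:8]=[CH:7]/[CH2:2][N:6]=[N+:4]=[N-:9])cc1>>Clc1ccc([C@@H:8]([N:9]=[N+:4]=[N-:6])[CH:7]=[CH2:2])cc1`. In each, the three-nitrogen chain hangs from C2 through N6 at the start and from C8 through N9 at the end. N9-C8 forms and N6-C2 breaks in the same step. C2-C7 rises to a double bond, and C7-C8 drops to a single bond.

What differs between the two? Only the group on C8: tert-butyl in one reaction, 4-chlorophenyl in the other. It sits directly on a reacting atom, the carbon that takes up the new bond to N9. Does this group alter the height of the barrier? Does it alter the transition state, or the place where the step ends?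

How high is the barrier in each member? The level is ωB97M-V/def2-TZVP//B3LYP-D3(BJ)/def2-SVP in the gas phase and the energies are given in electronic energy, unless something else is named; a barrier is counted from the reactant at its lowest located minimum. In the calculation, going from the tert-butyl member to the 4-chlorophenyl member raises the barrier in electronic energy above the reactant at its lowest located minimum at ωB97M-V/def2-TZVP//B3LYP-D3(BJ)/def2-SVP in the gas phase by 1.8 kcal/mol, from 26.3 kcal/mol to 28.1 kcal/mol.

The transition states come next, and charges are IAO charges and bond orders are Wiberg bond orders in the IAO basis, at B3LYP-D3(BJ)/def2-SVP. The group stands on C8. The bond to ask about is N9-C8, set beside N6-C2 at the other end of the chain. Which of the two has come further in each member? At the transition state of the tert-butyl member, N6-C2 is further along than N9-C8, and N6-C2 is further along than N9-C8 at the transition state of the 4-chlorophenyl member.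

Where on the path does each saddle point sit? The transition state is central in both members.

What of the overall progress of these two bonds, and of the charges on the reacting atoms? The two members are about the same in the mean share of their change in bond order that the two forming and breaking bonds have made, the charge on N9, the charge on N6, the charge on C2 and the charge on C8, all at the transition state.

How evenly do the bonds change across the step? The synchronicity at the transition state of the 4-chlorophenyl member, 0.66, is smaller than that at the transition state of the tert-butyl member, 0.72.

Where does each step end? The reaction energy in electronic energy between the separate, relaxed molecules of the two sides at ωB97M-V/def2-TZVP//B3LYP-D3(BJ)/def2-SVP in the gas phase for the 4-chlorophenyl member, 2.6 kcal/mol, is higher than that for the tert-butyl member, -0.3 kcal/mol.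

And the barriers once more, from the optimisation itself? The barrier in electronic energy above the reactant at its lowest located minimum at B3LYP-D3(BJ)/def2-SVP in the gas phase for the tert-butyl member, 23.5 kcal/mol, is lower than that for the 4-chlorophenyl member, 25.3 kcal/mol.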